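Student: When someone quotes "the barrier" for `C[Si](C)(C)[C@:9]1(C)[CH:2]=[CH:8][C:6]1=O>>C[Si](C)(C)/[C:9](C)=[CH:2]\[CH:8]=[C:6]=O`, which number do they mean?

Tutor: C6-C9 is the one bond that has to break, and no new bond forms between separate atoms. Around it, C6-C8 rises to a double bond, C2-C9 rises to a double bond, and C8-C2 drops to a single bond. C6 keeps its oxygen, and C9 keeps its methyl and trimethylsilyl groups. The four-membered ring of the drawn reactant opens into a chain. As drawn, from left to right, this step is an electrocyclic ring opening of a cyclobutenone to a vinylketene.

How high does the saddle point stand? What becomes of that figure as we move from one kind of energy to the next? From where is it counted? And where does the step lead?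

Let us fix the convention: energies are given in electronic energy at ωB97M-V/def2-TZVP//B3LYP-D3(BJ)/def2-SVP in the gas phase, unless something else is named, and a barrier is counted from the reactant at its lowest located minimum. Start with the plainest figure. The calculation arrives at a 23.6 kcal/mol barrier in electronic energy above the reactant at its lowest located minimum at ωB97M-V/def2-TZVP//B3LYP-D3(BJ)/def2-SVP in the gas phase.

Now walk through the kinds of energy, beginning from that bare electronic value. Vibrations at their zero point enter next, and with them the step has a 22.1 kcal/mol barrier in electronic energy with zero-point energy above the reactant at its lowest located minimum at ωB97M-V/def2-TZVP//B3LYP-D3(BJ)/def2-SVP in the gas phase. Thermal terms come after that, and here we meet a 22.1 kcal/mol barrier in enthalpy above the reactant at its lowest located minimum at ωB97M-V/def2-TZVP//B3LYP-D3(BJ)/def2-SVP in the gas phase.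

The free energy of activation is the free-energy difference between the saddle point and the reactant, the quantity on which the rate of a step depends. In its harmonic form, the calculation shows a 22.1 kcal/mol barrier in free energy (harmonic, 1 atm) above the reactant at its lowest located minimum at ωB97M-V/def2-TZVP//B3LYP-D3(BJ)/def2-SVP in the gas phase. Low modes can be treated in another way, and that version has a 22.1 kcal/mol barrier in free energy (low modes after Grimme, 1 atm) above the reactant at its lowest located minimum at ωB97M-V/def2-TZVP//B3LYP-D3(BJ)/def2-SVP in the gas phase. The standard state is the remaining thing to vary, and the harmonic treatment comes to a 22.1 kcal/mol barrier in free energy (harmonic, 1 M) above the reactant at its lowest located minimum at ωB97M-V/def2-TZVP//B3LYP-D3(BJ)/def2-SVP in the gas phase. Returning to the treatment of low modes, we reach a 22.1 kcal/mol barrier in free energy (low modes after Grimme, 1 M) above the reactant at its lowest located minimum at ωB97M-V/def2-TZVP//B3LYP-D3(BJ)/def2-SVP in the gas phase.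

Then there is the question of the zero. The reaction path begins at a minimum of its own, which offers a second starting point, and from there the climb is a 23.6 kcal/mol barrier in electronic energy above the minimum at the reactant end of the path at ωB97M-V/def2-TZVP//B3LYP-D3(BJ)/def2-SVP in the gas phase.

That leaves where the step leads. The step has a 0.3 kcal/mol reaction energy in electronic energy between the minima at the two ends of the path at ωB97M-V/def2-TZVP//B3LYP-D3(BJ)/def2-SVP in the gas phase. The path shows a -2.8 kcal/mol reaction energy in electronic energy between the minima at the two ends of the path at B3LYP-D3(BJ)/def2-SVP in the gas phase.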